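Two small molecules meet, and the groups on their reacting atoms can be read straight off the drawing: `N[C:5](O)=[CH2:3].C=[CH:9][NH2:8]>>N[CH:5](O)[CH3:3].C=[C:9]=[NH:8]`. In this step two carbon-hydrogen bonds form, a carbon-hydrogen bond breaks, a hydrogen-nitrogen bond breaks, a carbon-nitrogen single bond becomes a double bond and a carbon-carbon double bond becomes a single bond; the steps of its class, steps that start from two molecules, taken from a public data set and computed anew, all share this pattern of bonds between the same elements. Of a structure only the changing bonds, and which of them have an atom in common, decide on membership; 10 non-hydrogen atoms is the largest member's size.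

On the left stands a two-carbon alkene whose C5 carries an amino group and a hydroxyl group, while its other alkene carbon, C3, is a methylene end with two hydrogens. Its partner is also a two-carbon alkene, with an amino group on C9. C9 bears one hydrogen, H9, and a methylene end. N8 of that amino group bears two hydrogens, and one of them, H8, takes part in the step. Both reacting hydrogens belong to this partner, H9 on carbon and H8 on nitrogen, and the double bond that receives them is C5-C3. C3-H9 forms as C9-H9 breaks. C5-H8 forms as N8-H8 breaks. C5-C3 drops to a single bond, and N8-C9 rises to a double bond. At the saddle point the reacting atoms form a ring of six atoms. New in the saturated product are the methyl group at C3 and the hydrogen at C5. New in the other product are two double bonds meeting at C9, with one hydrogen on N8.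

Geometries from B3LYP-D3(BJ)/def2-SVP; on them electronic energies in the gas phase, barriers from the separated molecules. At B3LYP-D3(BJ)/def2-SVP this step's barrier is 57.0 kcal/mol, at ωB97M-V/def2-TZVP 65.9 kcal/mol: a move by +8.9 kcal/mol. Of its class 62 steps are computed alike: for them that move has a median of +10.6 kcal/mol, and eight of ten lie between +9.3 kcal/mol and +12.2 kcal/mol: this step lies under the lower end of that span. Add the class's median to a barrier at B3LYP-D3(BJ)/def2-SVP: in eight of ten or more of these steps the sum lay within 1.6 kcal/mol of the barrier at ωB97M-V/def2-TZVP; on a next step of the class allow for as much. If nothing is added, this step's barrier at B3LYP-D3(BJ)/def2-SVP is 8.9 kcal/mol off the one at ωB97M-V/def2-TZVP; the class's median added gives a sum of 67.6 kcal/mol, 1.7 kcal/mol away: outside the allowance. The 62 steps counted include this step.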